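`COC(=O)[C:3]1=[C:7](C)[CH2:5][S:9](=O)(=O)[CH2:6]1`

How much can the group on one ring carbon alter the climb that a cyclic sulfone makes on its way to sulfur dioxide and an open diene?

Six reactants put the question, and all six share one skeleton. Each is a five-membered ring with one sulfur atom, and that sulfur carries two oxygen atoms. S9 is bonded to the methylene carbons C5 and C6; C5 is bonded to C7, C6 is bonded to C3, and C3 and C7 are joined by the ring double bond. C7 bears a methyl group in every member, whereas C3 bears the group that varies. The reaction has one form throughout, written here for the methoxycarbonyl member: `COC(=O)[C:3]1=[C:7](C)[CH2:5][S:9](=O)(=O)[CH2:6]1>>COC(=O)[C:3]([C:7](C)=[CH2:5])=[CH2:6].O=[S:9]=O`. C5-S9 breaks and C6-S9 breaks, and S9 leaves with its two oxygen atoms as sulfur dioxide. C5-C7 rises to a double bond, C3-C6 rises to a double bond, and C7-C3 drops to a single bond. The open chain is the diene, `[CH2:5]=[C:7](C)[C:3](=[CH2:6])C(=O)OC` in this member, with C5 and C6 as its methylene ends and C3 and C7 as its inner carbons.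

The two breaking bonds are different as drawn. C6 stands next to the carbon with the varied group, whereas C5 stands next to the carbon with the methyl group. The variation sits directly on a reacting atom, and C3 itself lies one bond from C6 and two bonds from C5.

By the atom bonded to C3, the six members fall into three sets. In four of them a carbonyl carbon is bonded to C3: the ester groups methoxycarbonyl (`COC(=O)[C:3]1=[C:7](C)[CH2:5][S:9](=O)(=O)[CH2:6]1`) and ethoxycarbonyl (`CCOC(=O)[C:3]1=[C:7](C)[CH2:5][S:9](=O)(=O)[CH2:6]1`), and the ketone groups acetyl (`CC(=O)[C:3]1=[C:7](C)[CH2:5][S:9](=O)(=O)[CH2:6]1`) and propanoyl (`CCC(=O)[C:3]1=[C:7](C)[CH2:5][S:9](=O)(=O)[CH2:6]1`). Within each of these pairs the two members differ by one methylene unit at the outer end of the group. In acetoxy (`CC(=O)O[C:3]1=[C:7](C)[CH2:5][S:9](=O)(=O)[CH2:6]1`) an oxygen atom is bonded to C3, and that oxygen carries the carbonyl group. In 4-methoxyphenyl (`COc1ccc([C:3]2=[C:7](C)[CH2:5][S:9](=O)(=O)[CH2:6]2)cc1`) a carbon of a benzene ring is bonded to C3, with the methoxy group at the ring position opposite.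

Do the barriers divide along these three sets, and how wide is the whole spread? For the energies that bear on this, the level is ωB97M-V/def2-TZVP//B3LYP-D3(BJ)/def2-SVP in the gas phase and the energies are given in electronic energy, unless something else is named; a barrier is counted from the reactant at its lowest located minimum. An ester group and a ketone group meet in one comparison: the barrier in electronic energy above the reactant at its lowest located minimum at ωB97M-V/def2-TZVP//B3LYP-D3(BJ)/def2-SVP in the gas phase for the methoxycarbonyl member, 36.1 kcal/mol, is higher than that for the acetyl member, 34.8 kcal/mol. For the group bound through oxygen and the group bound through the benzene ring, the barrier in electronic energy above the reactant at its lowest located minimum at ωB97M-V/def2-TZVP//B3LYP-D3(BJ)/def2-SVP in the gas phase for the acetoxy member, 35.3 kcal/mol, and that for the 4-methoxyphenyl member, 35.4 kcal/mol, are about the same. The two groups with the added methylene unit stand side by side as well: the barrier in electronic energy above the reactant at its lowest located minimum at ωB97M-V/def2-TZVP//B3LYP-D3(BJ)/def2-SVP in the gas phase for the propanoyl member, 35.0 kcal/mol, is lower than that for the ethoxycarbonyl member, 36.1 kcal/mol. Across all six, the calculation finds a range of 1.3 kcal/mol between the lowest and the highest value of the barrier in electronic energy above the reactant at its lowest located minimum at ωB97M-V/def2-TZVP//B3LYP-D3(BJ)/def2-SVP in the gas phase in the series. The companion figure is a range of 1.7 kcal/mol between the lowest and the highest value of the barrier in electronic energy above the reactant at its lowest located minimum at B3LYP-D3(BJ)/def2-SVP in the gas phase in the series.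

The barrier is one quantity among several that belong to each member. Next comes the energy of the whole reaction, from the reactant to the diene and sulfur dioxide. In the calculation, in rising order of the reaction energy in electronic energy between the separate, relaxed molecules of the two sides at ωB97M-V/def2-TZVP//B3LYP-D3(BJ)/def2-SVP in the gas phase: the acetoxy member, 18.2 kcal/mol; the acetyl member, 19.7 kcal/mol, and the 4-methoxyphenyl member, 19.9 kcal/mol, and the propanoyl member, 20.0 kcal/mol, about the same; the methoxycarbonyl member, 21.9 kcal/mol, and the ethoxycarbonyl member, 22.2 kcal/mol, about the same.

The remaining questions concern the saddle point and the reactant end of the path, and for these the bond orders are of Wiberg's kind, in the IAO basis and the charges are IAO charges, at B3LYP-D3(BJ)/def2-SVP. How far has the reaction come at the saddle point? The transition state is central in all six members. Two members with different atoms on C3 serve as samples: on average the two breaking bonds stand at 58% of their change in bond order at the transition state of the methoxycarbonyl member, and on average the two breaking bonds stand at 53% of their change in bond order at the transition state of the 4-methoxyphenyl member. How evenly do the bonds change across the six? In the computed structures, in rising order of the synchronicity at the transition state: the 4-methoxyphenyl member, 0.81; the acetyl member, 0.88, and the propanoyl member, 0.88, about the same; the acetoxy member, 0.94, and the methoxycarbonyl member, 0.98, and the ethoxycarbonyl member, 0.99, about the same.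

The unequal surroundings of the two carbon-sulfur bonds raise a further question: how long is each of them at the saddle point? For the bond on the side of the methyl group, in rising order of the length of C5-S9 at the transition state: the acetoxy member, 2.24 Å; the methoxycarbonyl member, 2.29 Å, and the ethoxycarbonyl member, 2.31 Å, about the same; the acetyl member, 2.44 Å, and the propanoyl member, 2.44 Å, and the 4-methoxyphenyl member, 2.46 Å, about the same. For the bond on the side of the varied group, in rising order of the length of C6-S9 at the transition state: the 4-methoxyphenyl member, 2.13 Å; the acetyl member, 2.21 Å, and the propanoyl member, 2.21 Å, about the same; the ethoxycarbonyl member, 2.36 Å, and the acetoxy member, 2.38 Å, and the methoxycarbonyl member, 2.38 Å, about the same. Bond orders give a further view of three members. At the transition state of the 4-methoxyphenyl member, C5-S9 is further along than C6-S9. C6-S9 and C5-S9 are about equally far along at the transition state of the methoxycarbonyl member, and C5-S9 and C6-S9 are about equally far along at the transition state of the ethoxycarbonyl member.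

One quantity remains, and it stands on the atom that carries the variation. What charge does C3 hold in each reactant? In rising order of the charge on C3 at the reactant end of the path: the acetyl member, -0.09 e, and the propanoyl member, -0.09 e, and the ethoxycarbonyl member, -0.08 e, and the methoxycarbonyl member, -0.08 e, about the same; the 4-methoxyphenyl member, -0.02 e; the acetoxy member, 0.16 e. Across the series the barrier in electronic energy above the reactant at its lowest located minimum at ωB97M-V/def2-TZVP//B3LYP-D3(BJ)/def2-SVP in the gas phase shows no usable straight-line relation with the charge on C3 at the reactant end of the path.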